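`O=[c:8]1[o:3][n:6][c:1]([CH:5]2CC2)[o:9]1`

Notes on this ring, for later use. A cyclopropyl group sits on C1 through its ring carbon C5, and C1 has N6 and O9 as its neighbours in the ring. Further round, N6 is bonded to O3, and O3 and O9 both sit on C8, which also carries a carbonyl oxygen outside the ring. The ring of the reactant is five-membered: two carbons, two oxygens and one nitrogen, with the nitrogen bonded directly to an oxygen. The reaction as drawn: `O=[c:8]1[o:3][n:6][c:1]([CH:5]2CC2)[o:9]1>>O=[C:8]=[O:3].C1C[CH:5]1[N:6]=[C:1]=[O:9]`.

One molecule stands on the left and two on the right, carbon dioxide and cyclopropyl isocyanate. Carbon dioxide takes C8, its carbonyl oxygen and O3. The isocyanate keeps C1, O9, N6 and the cyclopropyl group. Now the bookkeeping. C8-O9 breaks and N6-O3 breaks, and those two cuts open the ring and set C8 free. The drawn product also has its cyclopropyl group on nitrogen, whereas the reactant has it on carbon: C5-C1 breaks and C5-N6 forms. So three bonds break and one forms, and the group has changed its point of attachment between two neighbouring atoms. C1 ends with just N6 and O9 as neighbours, and C1-O9 rises to a double bond. O3-C8 rises to a double bond as well, which gives the second carbon-oxygen double bond of carbon dioxide. C1-N6 is drawn as a double bond on both sides of the arrow.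

No structure was relaxed in a solvent: each number there rests on single points at the gas-phase geometries and is set against the gas phase; energies are electronic, at B3LYP-D3(BJ)/def2-SVP, the barrier counted from the minimum at the reactant end of the path; 0.5 kcal/mol or less counts as about the same. The calculation finds a barrier of 40.9 kcal/mol in the gas phase. The conductor-like model raises the barrier by 0.1 kcal/mol in acetonitrile and leaves it unchanged to the tenth of a kcal/mol in toluene: both count as about the same as in the gas phase. The three-membered ring is drawn unbroken in both the reactant and the isocyanate. SMD raises the barrier by 0.1 kcal/mol in acetonitrile and raises it by 0.1 kcal/mol in toluene: both count as about the same as in the gas phase. Which of the two continuum models is used, the conductor-like one or SMD, moves the barrier by no more than 0.5 kcal/mol for either solvent. The charges are IAO charges. The labelled atoms are C1, N6, O3, C8 and O9 of the ring as drawn and C5 of the cyclopropyl group; at them C5-N6 forms, C5-C1, N6-O3 and C8-O9 break, C1-O9 rises to a double bond and O3-C8 rises to a double bond. The labelled atoms bear 0.31 e more charge, whatever its sign, at the transition state than at the reactant end of the path. Of every 100 steps computed alike whose labelled atoms bear over 0.10 e more charge, signs aside, at the transition state, acetonitrile in the conductor-like model lowers the barrier in 64, leaves it about the same in 20 and raises it in 16: this step is one of the 20 with about the same barrier; in SMD acetonitrile leaves this step's barrier about the same.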